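`COC(OC)[C:8]1=[CH:9][C@@H:2](C)[N:4]=[N:1][CH2:6]1>>COC(OC)[C:8](/[CH:9]=[CH:2]\C)=[CH2:6].[N:4]#[N:1]`

`COC(=O)O[C:8]1=[CH:9][C@@H:2](C)[N:4]=[N:1][CH2:6]1>>COC(=O)O[C:8](/[CH:9]=[CH:2]\C)=[CH2:6].[N:4]#[N:1]`

The two reactions drawn here belong to one class: read from left to right, each is a retro-Diels-Alder loss of dinitrogen from a 3,6-dihydropyridazine to a diene.

Both reactions start from the same six-membered ring, closed by C8, C9, C2, N4, N1 and C6. In this ring C9 and C8 share a double bond, as do N1 and N4; C6 is a methylene carbon, and C2 carries a methyl group and one hydrogen. In the dimethoxymethyl member and the methoxycarbonyloxy member alike, C2-N4 and C6-N1 break. C2-C9 rises to a double bond, C8-C6 rises to a double bond, C9-C8 drops to a single bond, and N1-N4 rises to a triple bond. One group differs, and it stands on C8. In the dimethoxymethyl member, C8 carries a carbon bearing one hydrogen and two methoxy groups. In the methoxycarbonyloxy member, C8 carries an oxygen joined to a carbonyl carbon, and that carbon bears a methoxy group. C8 belongs to neither breaking bond; it is directly bonded to C6, which loses its bond to N1, and it stands two bonds from C2 by way of C9. Each reaction gives two products: dinitrogen, from N1 and N4, and an open-chain diene with the carbon backbone C6, C8, C9, C2, the varied group on C8 and the methyl group on C2.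

A barrier means, for both members, the height above the reactant at its lowest located minimum; every barrier below is an electronic energy at B3LYP-D3(BJ)/def2-SVP; no structure is optimised anew in the solvent model: the geometries are the gas-phase ones; gaps of 1.0 kcal/mol or less are left uncalled. For the dimethoxymethyl member the barrier in the gas phase is 13.7 kcal/mol, for the methoxycarbonyloxy member it is 13.3 kcal/mol; at 0.4 kcal/mol apart the two are too close to call. In a conductor-like polarizable continuum model of acetonitrile the calculation gives 16.5 kcal/mol for the dimethoxymethyl member and 14.7 kcal/mol for the methoxycarbonyloxy member: the methoxycarbonyloxy member has the lower barrier, by 1.8 kcal/mol. From the gas phase to the conductor-like model of acetonitrile the dimethoxymethyl member's barrier moves by +2.8 kcal/mol and the methoxycarbonyloxy member's by +1.4 kcal/mol: the gap (the methoxycarbonyloxy member's barrier less the dimethoxymethyl member's) goes from -0.4 kcal/mol to -1.8 kcal/mol and so moves by 1.4 kcal/mol. Among 315 counted pairs that 253 reactions of the class form, the sizes of the moves have these medians: 1.9 kcal/mol for a barrier, 0.4 kcal/mol for a gap; for eight of ten gaps the move is 0.8 kcal/mol or less; the order that is called in the gas phase, in 144 pairs, stands in the conductor-like model of acetonitrile in 124, is turned round in 1 and is too close to call in 19; the count takes in this pair too. Where a further pair of the class comes in, the estimate of the gap in the conductor-like model of acetonitrile is the gap in the gas phase, to within 0.8 kcal/mol in eight cases of ten; a barrier by itself moves by 1.9 kcal/mol in the median, at least twice as far as a gap (0.4 kcal/mol); these numbers are on the change of medium alone, not on how true the continuum model is. This pair's gap moves by 1.4 kcal/mol, beyond the allowance of 0.8 kcal/mol; the order of the two is too close to call in the gas phase and called in the conductor-like model of acetonitrile, with the methoxycarbonyloxy member the lower.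

How often such an estimate holds was counted on some computed cases of the class; for further cases it may hold less often.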